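At the reactant end of the path, before any bond has started to change, the whole step lies in one molecule, and the reaction as drawn is `CC(C)C[C@@H:2]1[CH:1]=[CH:6][CH2:3][S@:7](=O)[O:9]1>>CC(C)C/[CH:2]=[CH:1]\[CH:6]=[CH2:3].O=[S:7]=[O:9]`. The step drawn here, read from left to right, is a retro-hetero-Diels-Alder loss of sulfur dioxide from a sultine to a diene.

The reactant is a six-membered ring of one oxygen, one sulfur and four carbons. Going round it from the oxygen, O9 is bonded to C2, C2 to C1, C1 to C6 by the ring's one carbon-carbon double bond, C6 to C3, C3 to S7, and S7 back to O9. S7 also carries a further oxygen, unlabelled and outside the ring, drawn with a double bond to sulfur; this oxygen stays on sulfur in the product as drawn. C2 and S7 are both drawn as stereocentres.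

The two carbons that are bonded to the heteroatoms differ as drawn. C3 is a methylene: it holds two hydrogens, and its other neighbours are C6 and S7. C2 is a methine: it holds one hydrogen and an isobutyl group, besides C1 and O9. The methylene of that group is attached directly to C2, and the carbon bearing the two methyl groups stands one atom further out. Of the four ring carbons, C2 alone bears a carbon substituent. C1 and C6 each hold one hydrogen.

Two bonds break in this step: C3-S7 and C2-O9, the two links between the sulfur unit and the carbon chain. C3-C6 rises to a double bond, and C1-C2 rises to a double bond, while C6-C1 drops to a single bond. O9-S7 rises to a double bond. The four carbons end as an open chain, in the order C2, C1, C6, C3, which is the diene `[CH2:3]=[CH:6]/[CH:1]=[CH:2]\CC(C)C`, with C3 as its terminal methylene and the isobutyl group on C2 at the opposite terminus. S7 leaves with O9 and its other oxygen as sulfur dioxide, `O=S=O`.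

The drawn structures at the two ends name these six changes and leave open how far each has gone at any point between them. At the saddle point the reacting atoms C1, C2, C3, C6, S7 and O9 form a ring of six atoms, and the shape is exo.

How far a bond has come means the share that it has made of its change in Wiberg bond order between the path's two ends; energies are electronic, at B3LYP-D3(BJ)/def2-SVP, in the gas phase, counted from the minimum at the reactant end of the path. This step's barrier is 19.7 kcal/mol and its reaction energy +6.3 kcal/mol. The saddle point in numbers: C3-S7 2.33 Å (bond order 0.40) and C2-O9 1.98 Å (bond order 0.38). At the saddle point the two breaking bonds have come 56% of their way on the mean; its class, 134 steps computed alike, has a median of 55%, with eight of ten from 52% to 57%: this step lies at the upper edge of that span, within a point of its end. Cut in two at their median reaction energy, +6.8 kcal/mol, these steps part so: the less uphill half has its saddle points at a median of 54%, the other half at 56%: in this class the bonds have come less far at the saddle points of the less uphill steps; this step is of the less uphill half. Its class beside two others computed alike, in the order of their median reaction energies; each gives that median and the median of how far the bonds have come at the saddle points: a 1,3-dipolar cycloaddition of a nitrile imine to an alkyne, 156 steps: -108.0 kcal/mol, 15%; a 1,3-dipolar cycloaddition of a nitrone to an alkene, 399 steps: -20.2 kcal/mol, 39%; this step's class, 134 steps: +6.8 kcal/mol, 55%. Within 3 points of the median of this step's class: there lie eight of ten or more of its steps, and so much a next step of the class has to allow for; less far the less uphill that next step is.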